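At the reactant end stand two molecules, and the whole change is drawn in one line: `C[C@@H:6](c1c(F)c(F)c(F)c(F)c1F)[OH:3].FC[CH:5]=[O:8]>>C[C:6](c1c(F)c(F)c(F)c(F)c1F)=[O:3].FC[CH2:5][OH:8]`. The alcohol, `C[C@H:6]([OH:3])c1c(F)c(F)c(F)c(F)c1F`, has its carbon C6 bonded to a methyl group, a pentafluorophenyl ring, the oxygen O3 and the hydrogen H6, and O3 carries H3. The other molecule, `[O:8]=[CH:5]CF`, has a carbonyl group with carbon C5 and oxygen O8, and C5 is joined to a fluoromethyl group. On the right of the arrow stand `C[C:6](=[O:3])c1c(F)c(F)c(F)c(F)c1F`, in which C6 and O3 make a carbonyl group, and `[OH:8][CH2:5]CF`, in which C5 carries the former H6 and O8 carries the former H3.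

Reading across the arrow, H6-C6 breaks and O3-H3 breaks, while H6-C5 forms and H3-O8 forms. As drawn, C6-O3 rises to a double bond and C5-O8 drops to a single bond. C6 keeps its methyl group and its ring, and C5 keeps its fluoromethyl group. The two hydrogens start on neighbouring atoms of the alcohol, C6 and O3, and end on neighbouring atoms of the other molecule, C5 and O8. H6 travels from carbon to carbon, and H3 travels from oxygen to oxygen. The step drawn here, read from left to right, is an uncatalysed transfer of two hydrogens from an alcohol to a carbonyl group.

Energies and bond orders now enter. What follows is electronic energy at B3LYP-D3(BJ)/def2-SVP in the gas phase, with each barrier counted from the complex of the two partners, wherever nothing else is named. Bond orders are Wiberg bond orders in the IAO basis and charges are IAO charges. Along the path, the four bonds to H6 and H3 are the ones to read, and the point at 27% of the stretch of the path in which the bonds change has an electronic energy at B3LYP-D3(BJ)/def2-SVP in the gas phase of 19.8 kcal/mol above the complex of the two partners, with 1.67 Å for H6-C5 (bond order 0.12), 1.56 Å for H3-O8 (0.13), 1.12 Å for H6-C6 (0.79), 0.99 Å for O3-H3 (0.73).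

Where does the transition state lie? 52% of the stretch of the path in which the bonds change lies before the transition state. Judged by how far the bond changes have come at the transition state, 47% on average (under 40% early, over 60% late), the transition state is central; the per cent of the stretch says where it lies on the way, which is another measure.

How high is the barrier at that saddle point? The calculation arrives at a 30.3 kcal/mol barrier at B3LYP-D3(BJ)/def2-SVP in the gas phase, in electronic energy, above the complex of the two partners. Beside it stands a 35.9 kcal/mol barrier at ωB97M-V/def2-TZVP//B3LYP-D3(BJ)/def2-SVP in the gas phase, in electronic energy, above the complex of the two partners.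

Do H6-C6 and O3-H3 change together, or one after the other? Along the path H6-C6 and O3-H3 change together. Turning to H6-C5 and H3-O8, H6-C5 has made half of its change by 52% of the stretch of the path in which the bonds change, and H3-O8 has made half of its change by 54% of that stretch. The path runs in one stage.

Where do H6 and H3 stand once the bond changes are through? In the calculation, the point at 100% of the stretch of the path in which the bonds change has an electronic energy at B3LYP-D3(BJ)/def2-SVP in the gas phase of 5.8 kcal/mol above the complex of the two partners, with 1.11 Å for H6-C5 (bond order 0.90), 0.97 Å for H3-O8 (0.77), 2.04 Å for H6-C6 (0.03), 1.66 Å for O3-H3 (0.10). From the point at 100% of that stretch the energy has 8.2 kcal/mol yet to fall to the minimum at the product end of the path. Computed for the step as drawn is a -2.4 kcal/mol reaction energy at B3LYP-D3(BJ)/def2-SVP in the gas phase, in electronic energy, between the minima at the two ends of the path.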